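The forecaster had the drawn structures, the list of bonds that change, the method and the question. It had no computed number of any kind. Written out, the step is `C/[N+:1]([CH2-:5])=[CH:6]/C#N.CO[CH:9]=[CH2:4]>>CO[C@H:9]1[CH2:5][N:1](C)[C@H:6](C#N)[CH2:4]1`, and partner A is `[CH2-:5]/[N+:1](C)=[CH:6]\C#N`, which bears N1, C5 and C6, and partner B is `[CH2:4]=[CH:9]OC`, which bears C4 and C9. In partner A the nitrogen N1 carries a methyl group and sits between a bare methylene carbon, C5, and a carbon with a cyano group, C6. In partner B the double bond joins the terminal carbon C4 to C9, and C9 carries the methoxy group. Two bonds form: C6-C4 is a new bond and C5-C9 is a new bond. The product is a five-membered ring with one nitrogen in it.

The forecaster reasoned that the cyano group would pull density out of partner A and, probably mistakenly, that it would make C6 the more electrophilic end; that end is more likely C5, since the cyano group stabilises negative charge on C6. It thought that the methoxy group would push density toward C4 and make that carbon the nucleophilic end of the alkene. From this assumed polarity the forecaster expected C4 to reach for C6 ahead of the other contact, and it expected the oxygen to spread out any positive character arising at C9. The C6-C4 distance at the saddle point should therefore be the shorter of the two, and C5-C9 was expected to trail and stay longer. On the energy side the forecaster argued that a reactive dipole and a strongly exothermic ring closure should keep the electronic cost small. It thought that the main cost in free energy would be the freedom given up when two molecules become one. With forming bonds still long and reactants little distorted, the forecaster pictured an early transition state.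

Now to the calculation, which follows the endo approach. On the course of the reaction, the path runs in one stage, and the saddle point has a single imaginary frequency of 417i cm-1. The optimised structure there shows C6-C4 measuring 2.43 Å at the transition state. The forecast of 2.18 Å for C6-C4 was 0.25 Å too short. The other contact, between the methylene end and the methoxy-bearing carbon, comes out as C5-C9 measuring 2.29 Å. For this distance, the forecast of 2.55 Å for C5-C9 was 0.26 Å too long. Side by side, C6-C4 at the transition state, 2.43 Å, is longer than C5-C9, 2.29 Å. In the finished ring the same two bonds appear as C6-C4 measuring 1.57 Å at the product end of the path and C5-C9 measuring 1.54 Å.

Lengths are one gauge of how much bonding is present; bond orders are another. A word on definitions: by bond order is meant the Wiberg bond order in the IAO basis, by charge the IAO charge, at B3LYP-D3(BJ)/def2-SVP. By that count C6-C4 stands at 28% of its change in bond order at the transition state, and C5-C9 stands at 33% of its change in bond order. The motion along the imaginary mode can be split between the two contacts: of the stretching of the two forming bonds in the imaginary mode, C6-C4 makes up 40%. Over both bonds, on average the two forming bonds stand at 30% of their change in bond order at the transition state. As to where the saddle point lies along the path, the blind forecast that the transition state would be early holds: the saddle point is early.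

What remains is the height of the climb. One convention applies here: unless something else is named, an energy here is a free energy (low modes after Grimme, 1 M) at ωB97M-V/def2-TZVP on geometries from B3LYP-D3(BJ)/def2-SVP in the gas phase, and a barrier is counted from the separated molecules. On the purely electronic side, the 11.4 kcal/mol of electronic energy to distort partner A, the 9.8 kcal/mol of electronic energy to distort partner B and the electronic interaction energy of -17.4 kcal/mol between them add up to the barrier of 3.8 kcal/mol in electronic energy above the separated molecules at B3LYP-D3(BJ)/def2-SVP in the gas phase. The ring closure itself has a reaction energy in free energy (low modes after Grimme, 1 M) between the separate, relaxed molecules of the two sides at ωB97M-V/def2-TZVP//B3LYP-D3(BJ)/def2-SVP in the gas phase that comes to -44.0 kcal/mol. For the climb the computed result is a barrier of 19.6 kcal/mol in free energy (low modes after Grimme, 1 M) above the separated molecules at ωB97M-V/def2-TZVP//B3LYP-D3(BJ)/def2-SVP in the gas phase. The blind forecast of 20.0 kcal/mol for the barrier in free energy (low modes after Grimme, 1 M) above the separated molecules at ωB97M-V/def2-TZVP//B3LYP-D3(BJ)/def2-SVP in the gas phase was 0.4 kcal/mol too high, which counts as a hit.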